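How close could somebody come to this transition state from the drawn structures alone?

Let us begin with what the forecaster could see, and what not. It could see the structures and the bonds that change, and it could see no number from any calculation. This is the reaction it saw: `[CH2:5]=[O+:4][O-:1].COC(=O)[C:3](F)=[CH2:7]>>COC(=O)[C@@:3]1(F)[CH2:5][O:4][O:1][CH2:7]1`.

The step drawn here, read from left to right, is a 1,3-dipolar cycloaddition of a carbonyl oxide to an alkene.

Partner A is `[CH2:5]=[O+:4][O-:1]`, which bears O1, O4 and C5, and partner B is `[CH2:7]=[C:3](F)C(=O)OC`, which bears C3 and C7. In partner A, O4 is the middle atom, with C5 and O1 at its two ends. In partner B, C3 bears the fluorine and the ester group, and C7 is the methylene end. Two bonds form, C5-C3 and O1-C7, while C5-O4 and C3-C7 each drop to a single bond. The product is a five-membered ring holding two neighbouring oxygen atoms, with the fluorine and the ester group on one ring carbon.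

The forecaster reasoned that the carbonyl oxide was an unusually reactive dipole with a small gap between its frontier orbitals. From that reactivity the forecaster inferred a figure for the barrier above the separated molecules. The forecaster judged C7 the electron-poor end of the alkene because of the ester and the fluorine on C3. The forecaster reasoned that O1 carried the negative charge and the larger share of the high-lying occupied orbital. It expected O1-C7 to be the more advanced bond, and C5 should trail as it approached the substituted C3. The forecaster also reasoned that this addition should be strongly exothermic. The forecaster concluded that the long forming bonds and the large exothermicity would place the transition state early.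

Now for the calculation. The optimised exo transition state, with the ester carbonyl group s-cis to the reacting C3-C7 double bond, has a single imaginary frequency of 228i cm-1. Start with the bond to the substituted carbon: the optimised structure has C5-C3 at 2.48 Å at the transition state. The forecast of 2.35 Å for C5-C3 came out 0.13 Å too short, which counts as a hit. The other forming bond comes next, with O1-C7 at 2.26 Å. The forecast of 2.05 Å for O1-C7 came out 0.21 Å too short. The ring closes with C5-C3 at 1.54 Å at the product end of the path and O1-C7 at 1.41 Å.

How far have the bonds come at the saddle point? Here the bond orders are of Wiberg's kind, in the IAO basis and the charges are IAO charges, at B3LYP-D3(BJ)/def2-SVP. The structure shows a C5-C3 bond order of 0.18 at the transition state and an O1-C7 bond order of 0.24. Inside the partners, the calculation has a C5-O4 bond order of 1.44 and a C3-C7 bond order of 1.60. On average the two forming bonds stand at 21% of their change in bond order. The blind forecast that the transition state would be early holds: the saddle point is early.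

Now to the energies. What follows is electronic energy with zero-point energy at M06-2X/def2-TZVP on geometries from B3LYP-D3(BJ)/def2-SVP in the gas phase wherever nothing else is named, with each barrier counted from the separated molecules. Bending the partners into their saddle-point shapes has a price: the electronic distortion energy of partner A at B3LYP-D3(BJ)/def2-SVP in the gas phase, 3.0 kcal/mol, and that of partner B, 2.6 kcal/mol, are about the same. Once bent, the partners meet with an electronic interaction energy of -11.9 kcal/mol between the two distorted partners at the transition state at B3LYP-D3(BJ)/def2-SVP in the gas phase. Across the whole step, the calculation has a -63.9 kcal/mol reaction energy in electronic energy with zero-point energy between the separate, relaxed molecules of the two sides at M06-2X/def2-TZVP//B3LYP-D3(BJ)/def2-SVP in the gas phase.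

What remains is the height of the saddle point. The path from the bound partners shows a barrier in electronic energy with zero-point energy above the complex of the two partners at M06-2X/def2-TZVP//B3LYP-D3(BJ)/def2-SVP in the gas phase that comes to 4.5 kcal/mol. The same saddle point has a barrier in electronic energy with zero-point energy above the separated molecules at M06-2X/def2-TZVP//B3LYP-D3(BJ)/def2-SVP in the gas phase that comes to -1.1 kcal/mol. The blind forecast of 8.0 kcal/mol for the barrier in electronic energy with zero-point energy above the separated molecules at M06-2X/def2-TZVP//B3LYP-D3(BJ)/def2-SVP in the gas phase came out 9.1 kcal/mol too high.

The separated molecules first bind to a complex that lies 5.6 kcal/mol below them; the saddle point lies above that complex and below the separated molecules: hence the minus sign.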